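`CC[N-:7]/[N+:5](C)=[N:9]/C.COC(=O)[CH:3]=[CH2:6]`

We start from the ring of five reacting atoms at the saddle point, N7, N5, N9, C6 and C3, and we write the step out as drawn: `CC[N-:7]/[N+:5](C)=[N:9]/C.COC(=O)[CH:3]=[CH2:6]>>CC[N:7]1[N:5](C)[N:9](C)[CH2:6][C@H:3]1C(=O)OC`. As drawn, from left to right, this step is a 1,3-dipolar cycloaddition of an azimine to an alkene. On the left, N7 carries the ethyl group and the formal negative charge, N5 carries a methyl group and the formal positive charge, and N9 carries the other methyl group. In the alkene `[CH2:6]=[CH:3]C(=O)OC`, C3 bears the ester group and C6 is the methylene end. Two new bonds have to form, N9-C6 and N7-C3. N9-N5 drops to a single bond, and C6-C3 drops to a single bond.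

The calculation optimises the exo saddle point, in which the ester carbonyl group is s-cis to the reacting C6-C3 double bond, and the minima on both sides at B3LYP-D3(BJ)/def2-SVP, and every other level on our board is a single point on those geometries. How high is the saddle point at each level, and how far does each number stand from the one at the geometry's own level? Energies are given in electronic energy at B3LYP-D3(BJ)/def2-SVP in the gas phase, unless something else is named, and a barrier is counted from the separated molecules.

Our reference entry on the board is a barrier in electronic energy above the separated molecules at B3LYP-D3(BJ)/def2-SVP in the gas phase that comes to 7.9 kcal/mol. We take the levels one name at a time, and the first single point is a barrier in electronic energy above the separated molecules at B3LYP/def2-SVP//B3LYP-D3(BJ)/def2-SVP in the gas phase that comes to 17.7 kcal/mol. Beside it we write a barrier in electronic energy above the separated molecules at B3LYP-D3(BJ)/6-31G(d)//B3LYP-D3(BJ)/def2-SVP in the gas phase that comes to 7.8 kcal/mol. The next entry is a barrier in electronic energy above the separated molecules at M06-2X/6-31G(d)//B3LYP-D3(BJ)/def2-SVP in the gas phase that comes to 8.3 kcal/mol. Under that one we put a barrier in electronic energy above the separated molecules at M06-2X/6-311+G(d,p)//B3LYP-D3(BJ)/def2-SVP in the gas phase that comes to 10.3 kcal/mol. The final entry in this column is a barrier in electronic energy above the separated molecules at PBE0-D3(BJ)/def2-TZVP//B3LYP-D3(BJ)/def2-SVP in the gas phase that comes to 10.7 kcal/mol.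

Now the reaction energies. We open the second column with a reaction energy in electronic energy between the separate, relaxed molecules of the two sides at B3LYP-D3(BJ)/def2-SVP in the gas phase that comes to -29.6 kcal/mol. In the same order of levels, the first single point gives a reaction energy in electronic energy between the separate, relaxed molecules of the two sides at B3LYP/def2-SVP//B3LYP-D3(BJ)/def2-SVP in the gas phase that comes to -19.5 kcal/mol. Beside it we write a reaction energy in electronic energy between the separate, relaxed molecules of the two sides at B3LYP-D3(BJ)/6-31G(d)//B3LYP-D3(BJ)/def2-SVP in the gas phase that comes to -28.8 kcal/mol. The next entry is a reaction energy in electronic energy between the separate, relaxed molecules of the two sides at M06-2X/6-31G(d)//B3LYP-D3(BJ)/def2-SVP in the gas phase that comes to -37.8 kcal/mol. Under that one we put a reaction energy in electronic energy between the separate, relaxed molecules of the two sides at M06-2X/6-311+G(d,p)//B3LYP-D3(BJ)/def2-SVP in the gas phase that comes to -33.8 kcal/mol. The column closes with a reaction energy in electronic energy between the separate, relaxed molecules of the two sides at PBE0-D3(BJ)/def2-TZVP//B3LYP-D3(BJ)/def2-SVP in the gas phase that comes to -29.5 kcal/mol.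

Back to the saddle point, and to each level set against the geometry's own. What does the dispersion term do here? At B3LYP-D3(BJ)/def2-SVP, in electronic energy, the D3(BJ) dispersion term lowers the barrier, counted from the separated molecules, by 9.8 kcal/mol. We turn to the basis set of that level next. Going from B3LYP-D3(BJ)/def2-SVP to B3LYP-D3(BJ)/6-31G(d)//B3LYP-D3(BJ)/def2-SVP, in electronic energy in the gas phase, moves the barrier, counted from the separated molecules, by 0.1 kcal/mol, which counts as about the same. Then we take the next name on the board, with its two basis sets. Going from B3LYP-D3(BJ)/def2-SVP to M06-2X/6-31G(d)//B3LYP-D3(BJ)/def2-SVP, in electronic energy in the gas phase, moves the barrier, counted from the separated molecules, by 0.4 kcal/mol, which counts as about the same. Going from B3LYP-D3(BJ)/def2-SVP to M06-2X/6-311+G(d,p)//B3LYP-D3(BJ)/def2-SVP, in electronic energy in the gas phase, raises the barrier, counted from the separated molecules, by 2.4 kcal/mol. One name remains for us. Going from B3LYP-D3(BJ)/def2-SVP to PBE0-D3(BJ)/def2-TZVP//B3LYP-D3(BJ)/def2-SVP, in electronic energy in the gas phase, raises the barrier, counted from the separated molecules, by 2.8 kcal/mol.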